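We start with what the drawing gives us. In `[CH2:7]=[O+:6][O-:9].C1CC1[CH:3]=[CH2:8]>>C1CC1[C@H:3]1[O:9][O:6][CH2:7][CH2:8]1` the alkene carries a cyclopropyl ring on C3, and C8 is a bare methylene end. The new bonds are C7-C8 and O9-C3, while C7-O6 and C8-C3 each drop to a single bond. Now we change one thing: in `[CH2:8]=[CH:3]C(=O)OC(C)(C)C` a tert-butoxycarbonyl group takes the place of the cyclopropyl ring on C3. The change sits directly on an atom that gains a bond, with C8 next to it.

What would one expect from these structures alone? The forecaster reasoned that the cyclopropyl alkene would be mildly electron rich, with its filled orbital biggest on C8. It reasoned that the dipole carbon would then reach for C8 and that the oxygen would settle on C3. The forecaster expected the ester alkene to be electron poor, and it thought that oxygen attack on C3 would run against the polarization of that alkene. It expected the conjugated ester to give up part of its conjugation as C3 pyramidalized. The forecaster concluded that the cyclopropyl member would have the lower barrier and that the gap would favour that member.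

What follows is electronic energy at ωB97M-V/def2-TZVP on geometries from B3LYP-D3(BJ)/def2-SVP in the gas phase wherever nothing else is named, with each barrier counted from the separated molecules. On the order of the two members, the blind forecast that the cyclopropyl member would have the lower barrier does not hold: the barrier in electronic energy above the separated molecules at ωB97M-V/def2-TZVP//B3LYP-D3(BJ)/def2-SVP in the gas phase for the cyclopropyl member, -4.4 kcal/mol, is higher than that for the tert-butoxycarbonyl member, -7.2 kcal/mol. The blind forecast of 2.0 kcal/mol for the gap by which the cyclopropyl member would lie below the other, both barriers taken in electronic energy above the separated molecules at ωB97M-V/def2-TZVP//B3LYP-D3(BJ)/def2-SVP in the gas phase, came out 4.8 kcal/mol too large. From one member to the other, the barrier in electronic energy above the separated molecules at ωB97M-V/def2-TZVP//B3LYP-D3(BJ)/def2-SVP in the gas phase of the tert-butoxycarbonyl member lies 2.8 kcal/mol below that of the cyclopropyl member. We can set beside it that the barrier in electronic energy above the separated molecules at B3LYP-D3(BJ)/def2-SVP in the gas phase for the tert-butoxycarbonyl member, -10.8 kcal/mol, is lower than that for the cyclopropyl member, -7.4 kcal/mol.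

Now we stand at the two saddle points and take stock. The charges are IAO charges and the bond orders are of Wiberg's kind, in the IAO basis, at B3LYP-D3(BJ)/def2-SVP. The transition state is early in both members. Turning to the progress of the bonds, the two members are about the same in the mean share of their change in bond order that the two forming bonds have made and the charge on C7, all at the transition state. How evenly do the two forming bonds change? Here the synchronicity at the transition state of the tert-butoxycarbonyl member, 0.85, is larger than that at the transition state of the cyclopropyl member, 0.79. For where the step ends, the reaction energy in electronic energy between the separate, relaxed molecules of the two sides at ωB97M-V/def2-TZVP//B3LYP-D3(BJ)/def2-SVP in the gas phase for the tert-butoxycarbonyl member, -69.1 kcal/mol, is higher than that for the cyclopropyl member, -72.0 kcal/mol.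

Next we walk around the reacting atoms. At C3, the atom that carries the change, the charge on C3 at the transition state of the cyclopropyl member, -0.06 e, is more positive than that at the transition state of the tert-butoxycarbonyl member, -0.12 e. O9 is the other end of that forming bond, and there the charge on O9 at the transition state of the cyclopropyl member, -0.44 e, is more negative than that at the transition state of the tert-butoxycarbonyl member, -0.40 e. That leaves C8, the alkene end of C7-C8, where the charge on C8 at the transition state of the tert-butoxycarbonyl member, -0.28 e, is more positive than that at the transition state of the cyclopropyl member, -0.32 e.

Does the charge on C8 go along with the barrier here?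

In this pair the lower barrier in electronic energy above the separated molecules at ωB97M-V/def2-TZVP//B3LYP-D3(BJ)/def2-SVP in the gas phase goes with the less negative charge on C8 at the transition state.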